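What the forecaster could see was the drawn reaction, the bonds that change, the level and the medium; what it could not see was any number from the calculation. The reaction as drawn is `O=c1o[cH:8][c:2](-c2ccccc2)[cH:9][cH:6]1.CC(=O)[C:7]#[CH:1]>>CC(=O)[C:7]1=[CH:1][C@H:8]2OC(=O)[C@@H:6]1[CH:9]=[C:2]2c1ccccc1`. As drawn, from left to right, this step is a Diels-Alder reaction of a 2-pyrone with an alkyne. Partner A is `O=c1[cH:6][cH:9][c:2](-c2ccccc2)[cH:8]o1`, which bears C2, C6, C8 and C9, and partner B is `[CH:1]#[C:7]C(C)=O`, which bears C1 and C7.

In the ring of partner A, C8 is bonded to the ring oxygen, C6 is bonded to the carbonyl carbon, and C2 carries the phenyl group. In partner B, C7 carries the acetyl group and C1 carries a hydrogen. Two bonds form, C6-C7 and C8-C1, and the product keeps the lactone as a bridge between C6 and C8. In the drawn product C9-C2 is a double bond, C6-C9 and C2-C8 are single bonds, and C7-C1 is a double bond.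

The forecaster reasoned that both partners would be electron-poor and that their pairing would be a poor donor-acceptor match. The forecaster reasoned that this match would keep the electronic barrier up. The forecaster expected the entropy lost in joining two molecules to add to that barrier in free energy. The forecaster reasoned that the ring oxygen would push electron density toward C8 (a mistake, as its π donation enriches C2 and C6 instead) and that the acetyl group would make C1 the more electrophilic alkyne carbon. On that reasoning, the pairing of ends should bring C8-C1 ahead of C6-C7. The forecaster expected the acetyl group on C7 to slow bond formation at that carbon. The forecaster argued that an alkyne should give slightly longer forming bonds than an alkene, since its carbons would have to bend out of line. The forecaster concluded that C8-C1 should be clearly shorter than C6-C7 and that the transition state should be neither notably early nor late on the path.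

In the optimised saddle point the bond at the oxygen-bearing end shows C8-C1 at 1.99 Å at the transition state. The forecast of 2.15 Å for C8-C1 was 0.16 Å too long. At the other forming bond the calculation has C6-C7 at 2.58 Å. The forecast of 2.55 Å for C6-C7 was 0.03 Å too short, which counts as a hit. The product end of the path has C8-C1 at 1.51 Å at the product end of the path and C6-C7 at 1.53 Å.

The progress of each bond needs a measure: the bond orders are of Wiberg's kind, in the IAO basis and the charges are IAO charges, at B3LYP-D3(BJ)/def2-SVP. The two forming bonds carry a bond order of 0.45 for C8-C1 at the transition state and a bond order of 0.18 for C6-C7. Inside partner A the saddle point has a bond order of 1.35 for C9-C2, a bond order of 1.50 for C6-C9 and a bond order of 1.27 for C2-C8. Inside partner B it has a bond order of 2.40 for C7-C1. C8-C1 has made 45% of its change in bond order, and C6-C7 has made 19% of its change in bond order. The two forming bonds have made 32% of their change in bond order on average. The blind forecast that the transition state would be central does not hold: the saddle point is early. The path has a single stage.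

The energy of the step comes next. Barriers are counted from the separated molecules; unless something else is named they are given in free energy (harmonic, 1 M), in the gas phase, at ωB97X-D/def2-SVP//B3LYP-D3(BJ)/def2-SVP. The cost of reaching the transition-state shapes divides between the partners: the electronic distortion energy of partner A at B3LYP-D3(BJ)/def2-SVP in the gas phase, 18.3 kcal/mol, is larger than that of partner B, 11.2 kcal/mol. Against this cost stands an electronic interaction energy of -17.4 kcal/mol between the two distorted partners at the transition state at B3LYP-D3(BJ)/def2-SVP in the gas phase. The 18.3 kcal/mol of electronic energy to distort partner A, the 11.2 kcal/mol of electronic energy to distort partner B and the electronic interaction energy of -17.4 kcal/mol between them add up to the barrier of 12.1 kcal/mol in electronic energy above the separated molecules at B3LYP-D3(BJ)/def2-SVP in the gas phase. A continuum for the surrounding medium enters next. Going from the gas phase to the SMD (solvation model based on density) continuum model of toluene at B3LYP-D3(BJ)/def2-SVP, in electronic energy, moves the barrier, counted from the separated molecules, by 0.4 kcal/mol, which counts as about the same. Going from the gas phase to the SMD (solvation model based on density) continuum model of acetonitrile at B3LYP-D3(BJ)/def2-SVP, in electronic energy, moves the barrier, counted from the separated molecules, by 0.1 kcal/mol, which counts as about the same. The step as a whole carries a -33.9 kcal/mol reaction energy in free energy (harmonic, 1 M) between the separate, relaxed molecules of the two sides at ωB97X-D/def2-SVP//B3LYP-D3(BJ)/def2-SVP in the gas phase.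

The height of the free-energy climb remains. With the saddle point and the minima on both sides kept as optimised at B3LYP-D3(BJ)/def2-SVP, the barrier in free energy (harmonic, 1 M) above the separated molecules in the gas phase comes to 24.0 kcal/mol at B3LYP-D3(BJ)/def2-SVP, 30.2 kcal/mol at M06-2X/def2-TZVP, 30.1 kcal/mol at ωB97M-V/def2-TZVP, 31.5 kcal/mol at ωB97X-D/def2-TZVP and 28.7 kcal/mol at ωB97X-D/def2-SVP. The blind forecast of 27.0 kcal/mol for the barrier in free energy (harmonic, 1 M) above the separated molecules at ωB97X-D/def2-SVP//B3LYP-D3(BJ)/def2-SVP in the gas phase was 1.7 kcal/mol too low, which counts as a hit.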